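`C/[CH:9]=[CH:6]/Br.Clc1ccc([C:8](=[O:4])[O:7][OH:3])cc1>>C[C@@H:9]1[C@@H:6](Br)[O:3]1.Clc1ccc([C:8]([OH:4])=[O:7])cc1`

`C/[CH:9]=[CH:6]/Br.CC(C)[C:8](=[O:4])[O:7][OH:3]>>C[C@H:9]1[C@H:6](Br)[O:3]1.CC(C)[C:8]([OH:4])=[O:7]`

The two reactions shown share their class: either one, taken from left to right as drawn, is an epoxidation of an alkene by a peracid (the Prilezhaev reaction).

One group on one atom separates the two reactions: C8 bears a 4-chlorophenyl ring in the 4-chlorophenyl member and an isopropyl group in the isopropyl member. The left-hand side of each reaction holds two molecules. One is the alkene, with a double bond between C9, which carries a methyl group, and C6, which carries bromine. The other is the peracid, in which C8 is double-bonded to O4 and single-bonded to O7, and the chain continues from O7 through O3 to H3. The right-hand side also holds two molecules: an epoxide, a ring of three atoms made up of C9, C6 and O3, and a carboxylic acid, in which the former H3 now sits on O4.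

Both reactions make the same bond changes. Three bonds are new on the right-hand side: C9-O3, C6-O3 and H3-O4. Two are gone: O3-H3 and O3-O7. C9-C6 drops to a single bond, C8-O4 drops to a single bond, and O7-C8 rises to a double bond. The changed group is bonded directly to C8 on both sides, and C8 is itself an atom whose bonds change. On the right-hand side, the group and C8 belong to the acid, while C9, C6 and O3 belong to the other molecule.

Neither the kind of energy nor the medium changes: each number is an electronic reaction energy in the gas phase; lower means further towards the negative; at 1.0 kcal/mol or less apart, two reaction energies are too close to call; the four numbers rest on the structures optimised at B3LYP-D3(BJ)/def2-SVP; both reaction energies are defined alike: the difference between the separate, relaxed molecules of the two sides, with the left-hand side subtracted.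

The 4-chlorophenyl member's reaction energy at B3LYP-D3(BJ)/def2-SVP amounts to -50.4 kcal/mol, the isopropyl member's to -49.3 kcal/mol: a difference of 1.1 kcal/mol, and the 4-chlorophenyl member lies lower.

At B3LYP-D3(BJ)/def2-TZVP the reaction energy of the 4-chlorophenyl member is -48.1 kcal/mol and that of the isopropyl member -46.7 kcal/mol; the difference comes to 1.4 kcal/mol, and the lower value belongs to the 4-chlorophenyl member.

The isopropyl member's reaction energy less the 4-chlorophenyl member's equals the energy of an exchange on paper, in which the isopropyl member's reaction runs forwards and the 4-chlorophenyl member's backwards.

As the level changes, the 4-chlorophenyl member's reaction energy shifts by +2.3 kcal/mol, the isopropyl member's by +2.6 kcal/mol; the difference reads +1.1 kcal/mol at B3LYP-D3(BJ)/def2-SVP and +1.4 kcal/mol at B3LYP-D3(BJ)/def2-TZVP and so changes by 0.3 kcal/mol.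

From 492 reactions of this class 756 pairs were formed and counted: 0.2 kcal/mol is the median size of a difference's change, 2.8 kcal/mol that of a reaction energy's shift; in eight pairs out of ten the change is 0.5 kcal/mol or less; 418 pairs can be ranked at B3LYP-D3(BJ)/def2-SVP, and at B3LYP-D3(BJ)/def2-TZVP the ranking is unchanged in 401, reversed in none and lost, as too close, in 17; the pairs counted for the class include this pair.

For one more pair from the class, take the difference at B3LYP-D3(BJ)/def2-TZVP to be its value at B3LYP-D3(BJ)/def2-SVP: within 0.5 kcal/mol of that value eight times out of ten; the ranking is kept in 401 of 418 ranked pairs; single reaction energies are shifted at least twice as much, 2.8 kcal/mol against 0.2 kcal/mol in the median; the 0.5 kcal/mol reflects how the differences scatter, not how accurate either level is.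

This pair: a change of 0.3 kcal/mol in the difference, within the 0.5 kcal/mol that covers eight pairs in ten; the ranking is the same both times: the 4-chlorophenyl member lies lower at B3LYP-D3(BJ)/def2-SVP and at B3LYP-D3(BJ)/def2-TZVP.

How often such an estimate holds was counted on some computed cases of the class; for further cases it may hold less often.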